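Think about what the forecaster could see: the structures, the bonds that change, the level, the medium and the question, and no number of the calculation at all. You get the same view. Here is the reaction as drawn: `CS(=O)(=O)[N:2]=[N+:4]=[N-:5].C[C:8]#[C:3]c1cccc(C#N)c1>>CS(=O)(=O)[n:2]1[n:4][n:5][c:8](C)[c:3]1-c1cccc(C#N)c1`. As drawn, from left to right, this step is a 1,3-dipolar cycloaddition of an azide to an alkyne. Partner A is `CS(=O)(=O)[N:2]=[N+:4]=[N-:5]`, which bears N2, N4 and N5, and partner B is `C[C:8]#[C:3]c1cccc(C#N)c1`, which bears C3 and C8.

Read the drawing with me. N2 carries the methylsulfonyl group, and N5 is the terminal nitrogen of the azide. On the alkyne, C3 bears the aryl ring with its cyano group, and C8 bears the methyl group. Two bonds form, N2-C3 and N5-C8. The product is a five-membered ring of three nitrogens and two carbons.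

What would you reason from that alone? The forecaster reasoned that the sulfonyl group would pull electron density from N2, and so mistook N5 for the more nucleophilic end, which in an azide is the substituted nitrogen. It reasoned that the methyl group would push density toward C8 while the aryl ring would withdraw it from C3. The forecaster thus mistook C8 for the more electron-rich carbon, though a withdrawing ring on C3 leaves C8 the electron-poorer one, and concluded from these premises that N5 meeting C8 would be a mismatch that should cost a little in the barrier. The forecaster expected the loss of translational and rotational freedom to add to the free-energy barrier. The forecaster expected N5-C8 to be noticeably shorter than N2-C3, since N2 would be deactivated by the sulfonyl group. Both distances should stay above that of a single bond. The forecaster concluded that the transition state would be central.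

Now open the calculation. What kind of path is it? Along the path the bonds change in one stage. The saddle point on that path has a single imaginary frequency of 386i cm-1.

Take the lengths at that saddle point. The optimised structure has an N2-C3 distance of 2.26 Å at the transition state, and the forecast of 2.32 Å for N2-C3 is 0.06 Å longer than the calculated value and counts as a hit. For the other new bond the structure has an N5-C8 distance of 2.08 Å, and the forecast of 2.14 Å for N5-C8 is 0.06 Å longer than the calculated value and counts as a hit. Where do these two bonds end up? The closed ring has an N2-C3 distance of 1.38 Å at the product end of the path and an N5-C8 distance of 1.37 Å.

Lengths are one measure, and you also want the bonding. By bond order is meant the Wiberg bond order in the IAO basis, by charge the IAO charge, at B3LYP-D3(BJ)/def2-SVP. The saddle point carries an N2-C3 bond order of 0.23 at the transition state and an N5-C8 bond order of 0.34. Inside the partners you find an N4-N5 bond order of 2.12 and a C3-C8 bond order of 2.40. How far have the new bonds come? N2-C3 stands at 19% of its change in bond order, and N5-C8 stands at 26% of its change in bond order. The two forming bonds have made 22% of their change in bond order on average. As for the look of the structure as a whole, the blind forecast that the transition state would be central does not hold: the transition state is early.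

Which way does charge run at that point? Partner A has taken up 0.10 e of charge at the transition state, and partner B has given up 0.10 e of charge at the transition state. Turning to the frontier orbitals, the gap from the HOMO of partner B to the LUMO of partner A at B3LYP-D3(BJ)/def2-SVP, 4.7 eV, is smaller than the gap from the HOMO of partner A to the LUMO of partner B at B3LYP-D3(BJ)/def2-SVP, 6.5 eV.

Now the energies. What follows is free energy (harmonic, 1 atm) at PBE0-D3(BJ)/def2-TZVP on geometries from B3LYP-D3(BJ)/def2-SVP in the gas phase wherever nothing else is named, with each barrier counted from the separated molecules. What does it cost to distort each partner to its shape at the saddle point? The electronic distortion energy of partner A at B3LYP-D3(BJ)/def2-SVP in the gas phase, 24.0 kcal/mol, is larger than that of partner B, 9.9 kcal/mol. Against these costs stands an electronic interaction energy of -19.3 kcal/mol between the two distorted partners at the transition state at B3LYP-D3(BJ)/def2-SVP in the gas phase.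

And the balance between the two sides of the drawing? The step comes with a reaction energy in free energy (harmonic, 1 atm) between the separate, relaxed molecules of the two sides at PBE0-D3(BJ)/def2-TZVP//B3LYP-D3(BJ)/def2-SVP in the gas phase that comes to -44.6 kcal/mol.

How high is the climb on the way there? You can read it first as a barrier in electronic energy above the separated molecules at B3LYP-D3(BJ)/def2-SVP in the gas phase that comes to 14.5 kcal/mol. Then comes the figure for the whole step, a barrier in free energy (harmonic, 1 atm) above the separated molecules at PBE0-D3(BJ)/def2-TZVP//B3LYP-D3(BJ)/def2-SVP in the gas phase that comes to 32.1 kcal/mol, and the blind forecast of 29.0 kcal/mol for the barrier in free energy (harmonic, 1 atm) above the separated molecules at PBE0-D3(BJ)/def2-TZVP//B3LYP-D3(BJ)/def2-SVP in the gas phase lies 3.1 kcal/mol under the calculated value.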